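How does this alkyne add across the three-atom chain of the other molecule, and how high is the barrier for each way round?

Good question, and the answer starts with the drawings. In `C[N-:3][N+:8]#[C:2]c1ccc(F)cc1` the reacting chain runs N3, N8, C2. N3 carries a methyl group and a formal negative charge, N8 carries a formal positive charge, and C2 carries the fluorophenyl group. In `C1CC1[C:1]#[CH:9]` the reacting atoms are the two alkyne carbons: C1 bears the cyclopropyl group, and C9 bears a hydrogen.

Now look at the ends of the chain. C2 and N3 each need a new partner and the alkyne offers two carbons, so there are two ways to pair them. On the substituted carbon at nitrogen path, drawn as `C[N-:3][N+:8]#[C:2]c1ccc(F)cc1.C1CC1[C:1]#[CH:9]>>C[n:3]1[n:8][c:2](-c2ccc(F)cc2)[cH:9][c:1]1C1CC1`, C2-C9 forms and N3-C1 forms. That path leads to `Cn1nc(-c2ccc(F)cc2)cc1C1CC1`, with the cyclopropyl group on the ring carbon beside the methylated nitrogen. On the substituted carbon at carbon path, drawn as `C[N-:3][N+:8]#[C:2]c1ccc(F)cc1.C1CC1[C:1]#[CH:9]>>C[n:3]1[n:8][c:2](-c2ccc(F)cc2)[c:1](C2CC2)[cH:9]1`, C2-C1 forms and N3-C9 forms. That path leads to `Cn1cc(C2CC2)c(-c2ccc(F)cc2)n1`, with the cyclopropyl group on the ring carbon beside the carbon bearing the fluorophenyl group. Each product holds a ring of five atoms as drawn. At the transition state of either path, the reacting atoms form a ring of five atoms as well.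

Before any number, what would one expect from these structures? The forecaster reasoned that the frontier coefficients would pair C2 with C9. It reasoned that the fluorophenyl group on C2 would be a larger neighbour than the methyl group on N3. In the forecaster's view, bringing C1 toward C2 would twist the fluorophenyl group out of conjugation, whereas bringing C1 toward N3 would cost less. The forecaster expected that the substituted carbon at nitrogen path would have the lower barrier. Energies are given in electronic energy at ωB97M-V/def2-TZVP//B3LYP-D3(BJ)/def2-SVP in the gas phase and a barrier is counted from the separated molecules, unless something else is named. On the barriers, the blind forecast that the substituted carbon at nitrogen path would have the lower barrier does not hold: the barrier in electronic energy above the separated molecules at ωB97M-V/def2-TZVP//B3LYP-D3(BJ)/def2-SVP in the gas phase on the substituted carbon at nitrogen path, 9.2 kcal/mol, and that on the substituted carbon at carbon path, 8.3 kcal/mol, are about the same.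

What do the two transition states look like? By bond order is meant the Wiberg bond order in the IAO basis, by charge the IAO charge, at B3LYP-D3(BJ)/def2-SVP. The transition state is early in both paths. Take C2-C9 and N3-C1 as a pair: on average the two forming bonds stand at 15% of their change in bond order at the transition state of the substituted carbon at nitrogen path. Take C2-C1 and N3-C9 as a pair: on average the two forming bonds stand at 16% of their change in bond order at the transition state of the substituted carbon at carbon path. At the transition state of the substituted carbon at carbon path, N3-C9 and C2-C1 are about equally far along. How evenly do the two new bonds grow on each path? The synchronicity at the transition state of the substituted carbon at carbon path, 0.99, is larger than that at the transition state of the substituted carbon at nitrogen path, 0.84.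

Where does that leave the two barriers? The barrier in electronic energy above the separated molecules at ωB97M-V/def2-TZVP//B3LYP-D3(BJ)/def2-SVP in the gas phase of the substituted carbon at carbon path and that of the substituted carbon at nitrogen path lie 0.9 kcal/mol apart, which counts as about the same. The substituted carbon at carbon path and the substituted carbon at nitrogen path lie too close to name a winner.

What differs between the two transition states, then? Begin with the carbon carrying the fluorophenyl group: the charge on C2 at the transition state of the substituted carbon at nitrogen path, 0.04 e, is more positive than that at the transition state of the substituted carbon at carbon path, -0.01 e. The methylated nitrogen comes next, with a charge of -0.22 e on N3 at the transition state of the substituted carbon at nitrogen path and a charge of -0.20 e on N3 at the transition state of the substituted carbon at carbon path. The alkyne carbon bearing the hydrogen shows a charge of -0.26 e on C9 at the transition state of the substituted carbon at nitrogen path and a charge of -0.22 e on C9 at the transition state of the substituted carbon at carbon path. The alkyne carbon bearing the cyclopropyl group shows a charge of -0.02 e on C1 at the transition state of the substituted carbon at nitrogen path and a charge of -0.06 e on C1 at the transition state of the substituted carbon at carbon path.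

Turning from the transition states to the products, the reaction energy in electronic energy between the separate, relaxed molecules of the two sides at ωB97M-V/def2-TZVP//B3LYP-D3(BJ)/def2-SVP in the gas phase on the substituted carbon at carbon path, -112.5 kcal/mol, is higher than that on the substituted carbon at nitrogen path, -114.7 kcal/mol. A final look at the barriers: the barrier in electronic energy above the separated molecules at B3LYP-D3(BJ)/def2-SVP in the gas phase on the substituted carbon at nitrogen path, 5.1 kcal/mol, and that on the substituted carbon at carbon path, 4.9 kcal/mol, are about the same.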